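The question: for the reaction `C[CH2:9][OH:8].CC(C)OC[C:3](C)=[O:1]>>C[CH:9]=[O:8].CC(C)OC[C@H:3](C)[OH:1]`, what barrier does each level of theory give at this saddle point, and how far does each lie from the level at which the geometry was found?

On the left, C9 carries a methyl group, a hydrogen, H9 and the oxygen O8, and O8 bears H8. In the ketone partner, C3 carries a methyl group and the doubly bonded O1, and its third neighbour is a methylene group that leads through an ether oxygen to an isopropyl group. Reading across the arrow, the bonds H9-C9 and O8-H8 break, and the bonds H9-C3 and H8-O1 form. C9-O8 rises to a double bond and C3-O1 drops to a single bond. In the product alcohol, C3 carries four different groups.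

The step drawn here, read from left to right, is an uncatalysed transfer of two hydrogens from an alcohol to a carbonyl group.

The saddle point and the minima on both sides were optimised at B3LYP-D3(BJ)/def2-SVP, and every other level here is a single point on those structures. How high is the saddle point at the level of the geometry, and what does each single point give for it? What separates the two sides of the reaction? Unless something else is named, barriers are counted from the separated molecules and given in electronic energy, in the gas phase, at B3LYP-D3(BJ)/def2-SVP.

The starting figure is a barrier that comes to 18.8 kcal/mol above the separated molecules, in electronic energy at B3LYP-D3(BJ)/def2-SVP in the gas phase. The first single point returns a barrier that comes to 28.2 kcal/mol above the separated molecules, in electronic energy at B3LYP/6-31G(d)//B3LYP-D3(BJ)/def2-SVP in the gas phase. Two further levels keep the basis set of the geometry's level and change the functional. One of them yields a barrier that comes to 16.8 kcal/mol above the separated molecules, in electronic energy at PBE0-D3(BJ)/def2-SVP//B3LYP-D3(BJ)/def2-SVP in the gas phase. The other yields a barrier that comes to 22.4 kcal/mol above the separated molecules, in electronic energy at ωB97X-D/def2-SVP//B3LYP-D3(BJ)/def2-SVP in the gas phase. The last level has a functional and a basis set of its own, and with it the calculation arrives at a barrier that comes to 27.0 kcal/mol above the separated molecules, in electronic energy at M06-2X/6-311+G(d,p)//B3LYP-D3(BJ)/def2-SVP in the gas phase.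

Now the two ends of the reaction, with the levels in the same sequence. The level of the geometry gives a reaction energy of -0.6 kcal/mol between the separate, relaxed molecules of the two sides, in electronic energy at B3LYP-D3(BJ)/def2-SVP in the gas phase. The first single point gives a reaction energy of -0.1 kcal/mol between the separate, relaxed molecules of the two sides, in electronic energy at B3LYP/6-31G(d)//B3LYP-D3(BJ)/def2-SVP in the gas phase. The next entry is a reaction energy of -0.4 kcal/mol between the separate, relaxed molecules of the two sides, in electronic energy at PBE0-D3(BJ)/def2-SVP//B3LYP-D3(BJ)/def2-SVP in the gas phase. After it stands a reaction energy of -0.4 kcal/mol between the separate, relaxed molecules of the two sides, in electronic energy at ωB97X-D/def2-SVP//B3LYP-D3(BJ)/def2-SVP in the gas phase. The closing entry is a reaction energy of -0.5 kcal/mol between the separate, relaxed molecules of the two sides, in electronic energy at M06-2X/6-311+G(d,p)//B3LYP-D3(BJ)/def2-SVP in the gas phase.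

How large is the shift of each barrier against the level of the geometry, and in which direction does it point? Take the single points once again in the same sequence. Set against B3LYP-D3(BJ)/def2-SVP, B3LYP/6-31G(d)//B3LYP-D3(BJ)/def2-SVP raises the barrier, counted from the separated molecules, by 9.4 kcal/mol; both barriers are in electronic energy in the gas phase. Among the levels that keep the basis set, set against B3LYP-D3(BJ)/def2-SVP, PBE0-D3(BJ)/def2-SVP//B3LYP-D3(BJ)/def2-SVP lowers the barrier, counted from the separated molecules, by 2.0 kcal/mol; both barriers are in electronic energy in the gas phase. For the second of these, set against B3LYP-D3(BJ)/def2-SVP, ωB97X-D/def2-SVP//B3LYP-D3(BJ)/def2-SVP raises the barrier, counted from the separated molecules, by 3.6 kcal/mol; both barriers are in electronic energy in the gas phase. For the remaining level, set against B3LYP-D3(BJ)/def2-SVP, M06-2X/6-311+G(d,p)//B3LYP-D3(BJ)/def2-SVP raises the barrier, counted from the separated molecules, by 8.2 kcal/mol; both barriers are in electronic energy in the gas phase.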